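`CO[C@@H]1[C@@H]([N+](=O)[O-])[C@@H:4]2[C:5](=O)[O:7][C@H:9]1[CH:2]=[CH:8]2>>O=[C:5]=[O:7].CO[C@@H]1[C@@H]([N+](=O)[O-])[CH:4]=[CH:8][CH:2]=[CH:9]1`

`CC[C@H]1[C@H]([N+](=O)[O-])[C@H:4]2[C:5](=O)[O:7][C@@H:9]1[CH:2]=[CH:8]2>>O=[C:5]=[O:7].CC[C@H]1[C@H]([N+](=O)[O-])[CH:4]=[CH:8][CH:2]=[CH:9]1`

The pair shown is made of two reactions of a single class: each time, from left to right as drawn, a retro-Diels-Alder loss of carbon dioxide from the bicyclic adduct of a 2-pyrone and an alkene.

The single change between the two: the methoxy member has a methoxy group on one ring carbon, and the ethyl member has an ethyl group on that carbon. On the left-hand side, each member is one bicyclic lactone. Its bridgeheads, C4 and C9, are linked by three two-atom bridges: C5 and O7, with the carbonyl on C5; C2 and C8, joined by a double bond; and two saturated ring carbons, one bearing the varied group and the other the nitro group. On the right-hand side, each member has two molecules: carbon dioxide, made up of C5, O7 and the carbonyl oxygen, and a six-membered carbon ring with two double bonds. C4-C5 breaks and C9-O7 breaks. C4-C8 rises to a double bond, C2-C9 rises to a double bond, C8-C2 drops to a single bond, and O7-C5 rises to a double bond. The varied group stands on none of these atoms. On both sides its ring carbon is bonded directly to C9, so the group sits next to an atom whose bonds change. On the left-hand side C9 carries O7; on the right-hand side C9 is double-bonded to C2.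

The four reaction energies are computed at B3LYP-D3(BJ)/def2-SVP for the gas phase; two reaction energies within 1.0 kcal/mol of each other are too close to call; otherwise the more negative one is named as the lower; the same structures, optimised at B3LYP-D3(BJ)/def2-SVP, are used for both kinds of energy, and the harmonic frequencies come from that level; right-hand side less left-hand side, taken between the separate, relaxed molecules of the two sides: that is either member's reaction energy; a molecule's zero-point-corrected energy takes in, beside the electronic energy, the energy that its harmonic vibrations keep at absolute zero.

Taken in electronic energy, the reaction energy is -4.4 kcal/mol in the methoxy member's case and -3.1 kcal/mol in the ethyl member's: the methoxy member is lower in reaction energy by 1.3 kcal/mol.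

In the zero-point-corrected energy the methoxy member shows a reaction energy of -8.1 kcal/mol, the ethyl member one of -6.6 kcal/mol; the two differ by 1.5 kcal/mol, with the methoxy member the lower.

The difference, the ethyl member's reaction energy less the methoxy member's, is itself a reaction energy: that of a formal exchange, the ethyl member's reaction run forwards and the methoxy member's run backwards.

Between electronic energy and the zero-point-corrected energy the shifts in reaction energy are -3.7 kcal/mol for the methoxy member, -3.5 kcal/mol for the ethyl member; the difference was +1.3 kcal/mol and becomes +1.5 kcal/mol: a change of 0.2 kcal/mol.

Within the class (107 counted pairs from 109 reactions), one reaction energy shifts by 3.7 kcal/mol and a pair's difference by 0.1 kcal/mol (median sizes); in eight pairs out of ten the difference changes by 0.2 kcal/mol at most; of 50 pairs with a lower member in electronic energy, that member is still the lower in the zero-point-corrected energy in 48, the other one in none, and the call is too close in 2; this pair is one of the pairs counted for the class.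

On a further pair from this class, take the difference in the zero-point-corrected energy to be its value in electronic energy: within 0.2 kcal/mol of that value eight times out of ten; in 48 of the 50 ranked pairs the lower member stays the same; one reaction energy alone shifts by 3.7 kcal/mol in the median, at least double the 0.1 kcal/mol of a difference; what is measured is the change of the kind of energy, not the error of the harmonic treatment.

Carried over unchanged, this pair's difference would be off by 0.2 kcal/mol, within the 0.2 kcal/mol allowed; the ranking is the same both times: the methoxy member lies lower in electronic energy and in the zero-point-corrected energy.

How often such an estimate holds was counted on some computed cases of the class; for further cases it may hold less often.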